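`COc1cccc(-c2cc[c:5](-[c:1]3[n:8][o:2][c:6](=O)[o:7]3)cn2)c1`

A pyridine ring carries the dioxazolone at C5, and a hydrogen-bearing ring carbon stands on each side of that atom in the reaction as drawn: `COc1cccc(-c2cc[c:5](-[c:1]3[n:8][o:2][c:6](=O)[o:7]3)cn2)c1>>COc1cccc(-c2cc[c:5]([N:8]=[C:1]=[O:7])cn2)c1.O=[C:6]=[O:2]`. The step drawn here, read from left to right, is a loss of carbon dioxide from a dioxazolone to an isocyanate (the Lossen type).

The reactant holds three rings. A methoxyphenyl group, with its methoxy group meta to the link between the rings, sits on the pyridine carbon next to the ring nitrogen; that carbon lies para to C5, and the ring nitrogen lies meta to C5. The third ring is the five-membered dioxazolone, with C1, N8, O2, C6 and O7 in that sequence around it. C1 is the ring atom joined to C5, and its ring neighbours are N8 and O7. N8 is drawn bonded to O2. C6 stands between O2 and O7 and carries an unlabelled carbonyl oxygen outside the ring, and that oxygen keeps its bond to C6 as drawn. The structures carry no formal charge, and no hydrogen changes its place.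

Three bonds break: C5-C1, N8-O2 and C6-O7. One bond forms: C5-N8, which places the pyridine carbon on nitrogen where it stood on C1. C1-O7 rises to a double bond, and O2-C6 rises to a double bond. The products are `COc1cccc(-c2cc[c:5]([N:8]=[C:1]=[O:7])cn2)c1` and `O=[C:6]=[O:2]`. In the isocyanate, C5 now bears N8, and C1 is linked to N8 and O7 alone; in the carbon dioxide, C6 holds O2 and the former carbonyl oxygen.

Geometries from B3LYP-D3(BJ)/def2-SVP; on them electronic energies in the gas phase, barriers from the reactant at its lowest located minimum. This step's barrier is 42.5 kcal/mol at B3LYP-D3(BJ)/def2-SVP and 38.1 kcal/mol at B3LYP-D3(BJ)/def2-TZVP: it moves by -4.4 kcal/mol. For that change the class's median is -3.9 kcal/mol over 132 steps computed alike; eight of ten lie between -4.5 kcal/mol and -3.1 kcal/mol; this step lies inside that span. A next step of this class computed alike: its barrier at B3LYP-D3(BJ)/def2-SVP plus the class's median, give or take 0.8 kcal/mol, is what to expect at B3LYP-D3(BJ)/def2-TZVP: it held in eight of ten or more of these steps. This step's own sum, 38.6 kcal/mol, misses its barrier at B3LYP-D3(BJ)/def2-TZVP by 0.5 kcal/mol: within the allowance. This step's barrier is better taken from ωB97M-V/def2-TZVP, which on the same geometries gives 45.3 kcal/mol.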